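`C[CH2:1][C:6](O)(C[C:7](O)=[O:8])[NH2:3]`

Hydroxyl, amino and ethyl groups all sit on one carbon, C6, in the reactant of `C[CH2:1][C:6](O)(C[C:7](O)=[O:8])[NH2:3]>>[H]/[N:3]=[C:6](\O)C[C:7](O)([OH:8])[CH2:1]C`. What changes in this step is this: a carbon-carbon bond forms, a hydrogen-oxygen bond forms, a carbon-carbon bond breaks, a hydrogen-nitrogen bond breaks, a carbon-nitrogen single bond becomes a double bond and a carbon-oxygen double bond becomes a single bond; the class of this step holds steps that start from one molecule, taken from a public data set and computed anew, that share one pattern of such changes with it. Of a structure only the changing bonds, and which of them have an atom in common, decide on membership; 10 non-hydrogen atoms is the largest member's size. The reactant is one open-chain molecule. Its amino group consists of N3 with two hydrogens, one of them H3, and the ethyl group is attached to C6 through its methylene carbon C1. A further methylene group, which carries no label, links C6 to C7. C7 is the carbon of a carboxylic acid group, with O8 as its carbonyl oxygen and a hydroxyl group as its other substituent. The ethyl group changes carbon in this step: C6-C1 breaks and C1-C7 forms. H3 passes from nitrogen to oxygen: N3-H3 breaks and O8-H3 forms. C6-N3 rises to a double bond and C7-O8 drops to a single bond. At the saddle point C1, C6, N3, H3, O8 and C7 form a ring of six atoms. In the product C6 bears N3 as a doubly bonded nitrogen with one hydrogen, and C7 bears the ethyl group and two hydroxyl groups, one of them made up of O8 and H3. Geometries from B3LYP-D3(BJ)/def2-SVP; on them electronic energies in the gas phase, barriers from the minimum at the reactant end of the path. 71.6 kcal/mol at B3LYP-D3(BJ)/def2-SVP, 78.7 kcal/mol at ωB97M-V/def2-TZVP: this step's barrier moves by +7.1 kcal/mol between the two. Of its class 60 steps are computed alike: for them that move has a median of +4.8 kcal/mol, and eight of ten lie between +2.3 kcal/mol and +8.0 kcal/mol: this step lies inside that span. For a next step computed alike expect the barrier at ωB97M-V/def2-TZVP within 3.2 kcal/mol of its barrier at B3LYP-D3(BJ)/def2-SVP plus the class's median: of the steps counted, eight of ten or more bear that out. On this step itself the barrier at B3LYP-D3(BJ)/def2-SVP lies 7.1 kcal/mol from the one at ωB97M-V/def2-TZVP; the median added brings it to 76.4 kcal/mol, 2.3 kcal/mol away: within the allowance. This step is itself among the 60 steps counted.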